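Start with the drawing: `COC/[CH:8]=[N+:7]1/CCC(=O)[N-:5]1.C[CH:2]=[O:3]>>COC[C@H:8]1[N:7]2CCC(=O)[N:5]2[O:3][C@@H:2]1C`. C8 carries a methoxymethyl group and one hydrogen, and a double bond joins it to N7, which bears the positive charge. N5, bonded to N7, bears the negative charge and has a ring carbonyl group right beside it. In the other partner, C2 carries a methyl group and one hydrogen and is double-bonded to O3. The charged molecule is built on a five-membered ring, with two methylene groups between the carbonyl group and the positively charged nitrogen.

Reading across to the product, C8-C2 forms and N5-O3 forms. C8-N7 drops to a single bond, and C2-O3 drops to a single bond. The product holds two five-membered rings that share a nitrogen-nitrogen bond.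

The step drawn here, read from left to right, is a 1,3-dipolar cycloaddition of an azomethine imine to a carbonyl group. This way round is one of two ways in which these two partners could add; calculation alone does not settle which way such partners take in an experiment.

The saddle point between these two ends has the endo shape. Anyone planning a reaction likes to ask for the barrier as if it were a single figure. How high is it here? How far does that figure move when the same structures go to other methods? What does a solvent do to it? And where does the step end?

One convention comes before any figure: unless something else is named, barriers are counted from the separated molecules and given in electronic energy, in the gas phase, at ωB97M-V/def2-TZVP//B3LYP-D3(BJ)/def2-SVP. The calculation gives this step a 24.9 kcal/mol barrier above the separated molecules, in electronic energy at ωB97M-V/def2-TZVP//B3LYP-D3(BJ)/def2-SVP in the gas phase.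

Keep the structures, swap the method, and one saddle point carries several figures. Side by side, with the saddle point and the minima on both sides kept as optimised at B3LYP-D3(BJ)/def2-SVP, the barrier in electronic energy above the separated molecules in the gas phase comes to 20.5 kcal/mol at B3LYP-D3(BJ)/def2-SVP, 21.9 kcal/mol at M06-2X/6-31G(d), 22.7 kcal/mol at PBE0-D3(BJ)/def2-TZVP, 23.9 kcal/mol at ωB97X-D/6-311+G(d,p) and 24.9 kcal/mol at ωB97M-V/def2-TZVP. Taking the methods in turn, with B3LYP-D3(BJ)/def2-SVP as the reference, M06-2X/6-31G(d)//B3LYP-D3(BJ)/def2-SVP gives a barrier, counted from the separated molecules, that is 1.4 kcal/mol higher, in electronic energy in the gas phase. Next in line, with B3LYP-D3(BJ)/def2-SVP as the reference, PBE0-D3(BJ)/def2-TZVP//B3LYP-D3(BJ)/def2-SVP gives a barrier, counted from the separated molecules, that is 2.2 kcal/mol higher, in electronic energy in the gas phase. Then, with B3LYP-D3(BJ)/def2-SVP as the reference, ωB97X-D/6-311+G(d,p)//B3LYP-D3(BJ)/def2-SVP gives a barrier, counted from the separated molecules, that is 3.4 kcal/mol higher, in electronic energy in the gas phase.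

My own reactions stand in a solvent, and the calculation offers two solvents, each in two continuum models. In the first solvent, the barrier, counted from the separated molecules, rises by 3.5 kcal/mol on the way from the gas phase into a conductor-like polarizable continuum model of acetonitrile, at B3LYP-D3(BJ)/def2-SVP, in electronic energy. In the same solvent with the other model, the barrier, counted from the separated molecules, rises by 3.1 kcal/mol on the way from the gas phase into the SMD (solvation model based on density) continuum model of acetonitrile, at B3LYP-D3(BJ)/def2-SVP, in electronic energy. Turning to the second solvent, the barrier, counted from the separated molecules, rises by 2.0 kcal/mol on the way from the gas phase into a conductor-like polarizable continuum model of toluene, at B3LYP-D3(BJ)/def2-SVP, in electronic energy. With its other model, the barrier, counted from the separated molecules, rises by 2.1 kcal/mol on the way from the gas phase into the SMD (solvation model based on density) continuum model of toluene, at B3LYP-D3(BJ)/def2-SVP, in electronic energy.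

That leaves the end of the path. The path has a 25.2 kcal/mol reaction energy between the minima at the two ends of the path, in electronic energy at B3LYP-D3(BJ)/def2-SVP in the gas phase. The step has an 18.1 kcal/mol reaction energy between the minima at the two ends of the path, in electronic energy at ωB97M-V/def2-TZVP//B3LYP-D3(BJ)/def2-SVP in the gas phase.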